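`C[N+:8](=[CH2:5])[CH2-:9].OC[C:1]#[CH:7]>>C[N:8]1[CH2:5][CH:7]=[C:1](CO)[CH2:9]1`

`C=C/[CH:5]=[N+:8](/C)[CH2-:9].OC[C:1]#[CH:7]>>C=C[C@H:5]1[N:8](C)[CH2:9][C:1](CO)=[CH:7]1`

Taken from left to right as drawn, the one reaction is a 1,3-dipolar cycloaddition of an azomethine ylide to an alkyne and so is the other.

The single change between the two reactions stands on C5: one of the two hydrogens that C5 carries in the hydrogen member is replaced by a vinyl group in the vinyl member. The left-hand side of each reaction holds two molecules. In the azomethine ylide, N8 carries a methyl group and a formal positive charge, is double-bonded to C5 and is joined to C9, which carries a formal negative charge. In the alkyne, C7 is the terminal carbon and C1 bears a hydroxymethyl group. The right-hand side of each holds one neutral molecule with a five-membered ring of N8, C5, C7, C1 and C9. Two bonds are new there, C5-C7 and C9-C1. C5-N8 drops to a single bond, and C7-C1, triple on the left, is a double bond on the right. No pair of atoms bonded on the left is unbonded on the right. The vinyl group stands directly on C5, an atom whose bonds change, on both sides: on the left on the carbon double-bonded to N8, on the right on the ring carbon joined to N8 and C7.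

Right-hand side less left-hand side, taken between the separate, relaxed molecules of the two sides: that is either member's reaction energy; the level B3LYP-D3(BJ)/def2-SVP and electronic energy are common to the four reaction energies; the structures of reactants and products were optimised once, in the gas phase, and both media use them; lower means more negative or less positive, and a lower member is named only where the two differ by more than 1.0 kcal/mol. The reaction energies in the gas phase are -88.0 kcal/mol (the hydrogen member) and -79.2 kcal/mol (the vinyl member); the two differ by 8.8 kcal/mol, with the hydrogen member the lower. The hydrogen member has a reaction energy of -85.8 kcal/mol in a conductor-like polarizable continuum model of toluene, the vinyl member one of -76.6 kcal/mol; the hydrogen member's reaction energy is the lower of the two, by 9.2 kcal/mol. The difference, the vinyl member's reaction energy less the hydrogen member's, is what a formal exchange would cost or give: the vinyl member's reaction forwards together with the hydrogen member's backwards. On going from the gas phase to the conductor-like model of toluene the reaction energy of the hydrogen member shifts by +2.2 kcal/mol, the one of the vinyl member by +2.6 kcal/mol; the difference reads +8.8 kcal/mol in the gas phase and +9.2 kcal/mol in the conductor-like model of toluene and so changes by 0.4 kcal/mol. The count for this class covers 545 pairs built from 374 reactions: a pair's difference changes by a median of 0.4 kcal/mol, against 2.3 kcal/mol for a reaction energy alone, both as sizes; in eight pairs out of ten the change is 0.8 kcal/mol or less; 468 pairs can be ranked in the gas phase, and in the conductor-like model of toluene the ranking is unchanged in 462, reversed in none and lost, as too close, in 6; this pair is part of that count. If a further pair from the class is to be judged, take the difference in the conductor-like model of toluene to be its value in the gas phase: within 0.8 kcal/mol of that value eight times out of ten; the ranking is kept in 462 of 468 ranked pairs; one reaction energy alone shifts by 2.3 kcal/mol in the median, at least double the 0.4 kcal/mol of a difference; the counts compare one setting with the other and give no verdict on the continuum model. This pair's own difference changes by 0.4 kcal/mol between the two settings, within the rule's 0.8 kcal/mol; and the hydrogen member keeps the lower reaction energy from the gas phase to the conductor-like model of toluene.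

How often such an estimate holds was counted on some computed cases of the class; for further cases it may hold less often.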